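`Cc1ccc([C@@H:5]2[CH:4]=[CH:9][CH:2]=[CH:3]2)cc1`

H5-C3 has to form and H5-C5 has to break in the reaction as drawn, `Cc1ccc([C@@H:5]2[CH:4]=[CH:9][CH:2]=[CH:3]2)cc1>>Cc1ccc([C:5]2=[CH:4][CH:9]=[CH:2][CH2:3]2)cc1`. The reactant, `Cc1ccc([CH:5]2[CH:4]=[CH:9][CH:2]=[CH:3]2)cc1`, is a cyclopentadiene whose saturated ring carbon is C5, and the product, `Cc1ccc([C:5]2=[CH:4][CH:9]=[CH:2][CH2:3]2)cc1`, is again a cyclopentadiene, now with its saturated ring carbon at C3. As drawn, from left to right, this step is a [1,5]-sigmatropic hydrogen shift.

In the reactant the ring runs C5, C4, C9, C2, C3 and closes back onto C5, with double bonds between C4 and C9 and between C2 and C3. C5 is the one ring atom outside those double bonds. It carries H5 and a benzene ring, and that benzene ring has a methyl group at the position para to C5. C4, C9, C2 and C3 each carry one hydrogen and no other substituent. Both molecules are neutral hydrocarbons, and no reacting atom bears a formal charge.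

H5 starts on C5 and ends on C3, and C3 is a direct ring neighbour of C5. H5-C5 breaks and H5-C3 forms, while the carbon skeleton keeps all its connections. The five ring atoms stay joined in the same order, and the methyl-bearing benzene ring stays on C5.

The double bonds shift within the ring. C5-C4 rises to a double bond, and C9-C2 rises to a double bond. C4-C9 drops to a single bond, and C2-C3 drops to a single bond. The product therefore has its double bonds between C5 and C4 and between C9 and C2. C3 is now a methylene carbon, carrying the former H5 and the hydrogen it already holds in the reactant. C5 has no hydrogen in the product, and its three neighbours are C4, C3 and the benzene ring. That benzene ring stands on a saturated carbon in the reactant and on a carbon of a double bond in the product. It is the one substituent at the reacting atoms, and it sits on C5, directly next to C3 and C4.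

How far a bond has come means the share that it has made of its change in Wiberg bond order between the path's two ends; energies are electronic, at B3LYP-D3(BJ)/def2-SVP, in the gas phase, counted from the minimum at the reactant end of the path. This step's barrier is 23.0 kcal/mol and its reaction energy -7.5 kcal/mol. The saddle point has H5-C3 at 1.34 Å (bond order 0.41) and H5-C5 at 1.29 Å (bond order 0.46). At the saddle point the two forming and breaking bonds have come 47% of their way on the mean; its class, 508 steps computed alike, has a median of 49%, with eight of ten from 47% to 51%: this step lies at the lower edge of that span, within a point of its end. These steps split at their median reaction energy, -3.4 kcal/mol: the half with the lower reaction energies has its saddle points at a median of 49%, the other half at 50%: within a point of each other: in this class the two halves do not part; this step is of the half with the lower reaction energies. Over 87 classes computed alike the classes' saddle points lie at a median of 27% in the most downhill third of the classes, by their median reaction energies (-107.9 kcal/mol to -31.5 kcal/mol), of 39% in the middle third and of 51% in the third at the uphill end (-9.5 kcal/mol to +39.7 kcal/mol); this step's class, at -3.4 kcal/mol, stands in the last third; for related steps textbooks know this direction, the more downhill the earlier the saddle point, as the Hammond postulate. Within 2 points of the median of this step's class: there lie eight of ten or more of its steps, and so much a next step of the class has to allow for.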